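`O=[C:8]=[CH:9]/[CH:2]=[CH:4]\[CH:5]=[CH2:3]`

Take the hydrogen off C9, put a phenoxy group in its place, and you have the single change between `C=C/C=C\C=C=O` and `C=C/C=C\C(=C=O)Oc1ccccc1`. Where does that group stand relative to the reacting atoms? Read the two reactions side by side: `O=[C:8]=[CH:9]/[CH:2]=[CH:4]\[CH:5]=[CH2:3]>>O=[C:8]1[CH2:3][CH:5]=[CH:4][CH:2]=[CH:9]1` and `O=[C:8]=[C:9](Oc1ccccc1)/[CH:2]=[CH:4]\[CH:5]=[CH2:3]>>O=[C:8]1[CH2:3][CH:5]=[CH:4][CH:2]=[C:9]1Oc1ccccc1`. In both, C8, the carbon that carries the oxygen, joins the methylene end C3, and C8-C3 is the new bond. C9 gains no bond and loses none, yet it stands directly next to C8. You also see that C8-C9 drops to a single bond and that C9-C2 rises to a double bond. The group therefore sits on an atom beside the new bond, on a carbon whose own two bonds in the chain are changing.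

What are the open questions for you? Does a group in that position touch the barrier? Does it touch the charges at the two ends of the new bond? Does it touch the energy at the end of the step?

Begin with the energies: the level is ωB97M-V/def2-TZVP//B3LYP-D3(BJ)/def2-SVP in the gas phase and the energies are given in electronic energy, unless something else is named; a barrier is counted from the reactant at its lowest located minimum. And the barrier? From the hydrogen member to the phenoxy member the barrier in electronic energy above the reactant at its lowest located minimum at ωB97M-V/def2-TZVP//B3LYP-D3(BJ)/def2-SVP in the gas phase goes down by 5.7 kcal/mol, from 13.8 kcal/mol to 8.1 kcal/mol.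

Now turn to the two transition states and compare them for yourself. One convention comes in here: the charges are IAO charges and the bond orders are of Wiberg's kind, in the IAO basis, at B3LYP-D3(BJ)/def2-SVP. Where on the path do they stand? In the calculation, the transition state is early in both members.

Take the new bond one end at a time, beginning with C8, the end beside the group. What charge does it carry? The charge on C8 at the transition state of the hydrogen member, 0.40 e, is more positive than that at the transition state of the phenoxy member, 0.37 e. And the other end, C3? The charge on C3 at the transition state of the hydrogen member, -0.33 e, and that at the transition state of the phenoxy member, -0.32 e, are about the same.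

Where does the step end? Look along the rest of the chain: C2-C4 drops to a single bond, C4-C5 rises to a double bond, and C5-C3 drops to a single bond. The products are the six-membered rings `O=C1C=CC=CC1` and `O=C1CC=CC=C1Oc1ccccc1`. For these two ends of the step, the reaction energy in electronic energy between the separate, relaxed molecules of the two sides at ωB97M-V/def2-TZVP//B3LYP-D3(BJ)/def2-SVP in the gas phase for the phenoxy member, -36.6 kcal/mol, is lower than that for the hydrogen member, -26.1 kcal/mol.

Finally, look at the barrier once again, as the calculation gives it with the geometry's own method: the barrier in electronic energy above the reactant at its lowest located minimum at B3LYP-D3(BJ)/def2-SVP in the gas phase for the hydrogen member, 11.3 kcal/mol, is higher than that for the phenoxy member, 5.9 kcal/mol.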